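I read the drawings before anything else. One reactant is `O[CH2:7][CH3:9]`: C7 carries the hydroxyl group and H7, and its neighbour C9 is the methyl carbon that carries H9a. The other reactant is `CC=[C:1]=[NH:5]`: C1 stands between two double bonds, one to N5 and one to a carbon that bears a methyl group and a hydrogen. N5 has one hydrogen of its own.

What has to change? C1-H7 forms and C7-H7 breaks. A methyl hydrogen of C9 goes to nitrogen: in channel 1 C9-H9a breaks and N5-H9a forms, in channel 2 C9-H9b breaks and N5-H9b forms. C7-C9 rises to a double bond, and C1-N5 drops to a single bond. The reacting atoms form a ring of six in both channels. I write channel 1 out in full: `O[CH2:7][CH3:9].CC=[C:1]=[NH:5]>>O[CH:7]=[CH2:9].C/C=[CH:1]/[NH2:5]`.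

Where is the fork? Both channels give `C=CO`. Channel 1 gives `C/C=[CH:1]/[NH2:5]` beside it, channel 2 gives `C/C=[CH:1]\[NH2:5]`. The two differ in the geometry at the carbon-carbon double bond next to C1.

A forecaster who saw only the structures reasoned that H7 would reach C1 either beside the methyl group or beside the small hydrogen on the neighbouring carbon. It reasoned that in channel 1 the alcohol would sit next to the methyl group at the transition state. In channel 2 the alcohol should meet only that hydrogen. The forecaster thought that the electronic character of the two transition states would be identical. The forecaster expected that channel 2 would have the lower barrier.

Now the saddle points. For channel 1 the calculation gives C1-H7 at 1.24 Å and N5-H9a at 1.50 Å and C7-H7 at 1.50 Å and C9-H9a at 1.24 Å at the transition state of channel 1. For channel 2 it gives C1-H7 at 1.23 Å and N5-H9b at 1.52 Å and C7-H7 at 1.52 Å and C9-H9b at 1.23 Å at the transition state of channel 2. Before I ask how far the bonds have changed, I fix the measure: by bond order is meant the Wiberg bond order in the IAO basis, at B3LYP-D3(BJ)/def2-SVP on the data set's geometries. On the common ground: the two channels are about the same in the C1-H7 distance, the C7-H7 distance, the share of its change in bond order that C1-H7 has made and the share of its change in bond order that C7-H7 has made, all at the transition state. That leaves the hydrogen bound for nitrogen. In channel 1, C9-H9a stands at 36% of its change in bond order at the transition state of channel 1, and N5-H9a stands at 34% of its change in bond order. In channel 2, C9-H9b stands at 34% of its change in bond order at the transition state of channel 2, and N5-H9b stands at 32% of its change in bond order. I set the two breaking bonds of channel 1 side by side: at the transition state of channel 1, C7-H7 is further along than C9-H9a. I do this for channel 2 as well: C7-H7 is further along than C9-H9b at the transition state of channel 2. On where the saddle points lie: the transition state is central in both channels.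

Now I need energies, and a convention for them: the level is B3LYP-D3/TZVP in the gas phase and the energies are given in electronic energy, unless something else is named; a barrier is counted from the separate reactants, each as the data set optimised it on its own. The energies are the RGD1 data set's own, at B3LYP-D3/TZVP; the set assigned each saddle point to its reaction with a trained classifier and reports no path followed from any of them at a DFT level; bond orders and charges are ours, at B3LYP-D3(BJ)/def2-SVP on the data set's geometries. On the two product sides, the reaction energy in electronic energy at B3LYP-D3/TZVP in the gas phase (between the molecules of the two sides, each as the data set optimised it on its own) on channel 1, -3.8 kcal/mol, and that on channel 2, -4.2 kcal/mol, are about the same. On which barrier lies where: the blind forecast that channel 2 would have the lower barrier holds: the barrier in electronic energy at B3LYP-D3/TZVP in the gas phase (above the separate reactants, each as the data set optimised it on its own) on channel 1, 45.9 kcal/mol, is higher than that on channel 2, 44.8 kcal/mol. The calculation finds that the barrier in electronic energy at B3LYP-D3/TZVP in the gas phase (above the separate reactants, each as the data set optimised it on its own) of channel 2 lies 1.1 kcal/mol below that of channel 1. I note the verdict: channel 2 is favoured over channel 1, of the channels that the data set holds from this reactant. On the size of the gap: the blind forecast of 1.5 kcal/mol for the gap by which channel 2 would lie below the other, both barriers taken in electronic energy at B3LYP-D3/TZVP in the gas phase (above the separate reactants, each as the data set optimised it on its own), came out 0.4 kcal/mol too large, which counts as a hit.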